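The difluoromethyl member: `CO[C:4](C)=[C:2]=O.FC(F)C[CH:6]=[O:1]>>CO[C@@:4]1(C)[C:2](=O)[O:1][C@@H:6]1CC(F)F`

The ethoxy member: `CO[C:4](C)=[C:2]=O.CCOC[CH:6]=[O:1]>>CCOC[C@H:6]1[C@:4](C)(OC)[C:2](=O)[O:1]1`

As drawn, from left to right, either reaction is a [2+2] cycloaddition of a ketene with a carbonyl compound to a beta-lactone.

Same in both reactions: the ketene and every bond change. In the ketene, C2 is the central carbon, double-bonded to its oxygen and to C4, and C4 carries a methyl and a methoxy group. The other molecule is an aldehyde, with C6 as the carbonyl carbon and O1 as the carbonyl oxygen; C6 also carries a hydrogen and a methylene carbon. Two bonds form, C4-C6 and C2-O1. None breaks as drawn: C4-C2 drops to a single bond and C6-O1 drops to a single bond. The change is on the aldehyde: the difluoromethyl member has a difluoromethyl group on that methylene carbon, the ethoxy member an ethoxy group, joined through its oxygen. The methylene carbon stands next to C6, so the changed group sits not on a reacting atom but on a neighbour of one. Each product is a beta-lactone, a four-membered ring. Around that ring run C2, O1, C6 and C4. C2 keeps its exocyclic oxygen as a carbonyl, C4 keeps its methyl and methoxy groups, and C6 bears the methylene carbon with the changed group.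

Both members' barriers are counted from the separated molecules; a gap is called only where it is larger than 1.0 kcal/mol; no structure is optimised anew for the other kind of energy: geometries and harmonic frequencies are those of B3LYP-D3(BJ)/def2-SVP; the level B3LYP-D3(BJ)/def2-SVP and the gas phase apply to every barrier here; a free energy here means 298.15 K and an ideal gas at 1 atm for every molecule; at the saddle point the two molecules move as one: of two molecules' translation and rotation only one molecule's is left, and the free energy counts that loss where the electronic energy does not. In electronic energy the calculation gives 9.2 kcal/mol for the difluoromethyl member and 9.8 kcal/mol for the ethoxy member, a gap of 0.6 kcal/mol: too close to call. The barriers in free energy are 24.9 kcal/mol for the difluoromethyl member and 26.2 kcal/mol for the ethoxy member: the difluoromethyl member has the lower barrier, by 1.3 kcal/mol. The difluoromethyl member's barrier moves by +15.7 kcal/mol from electronic energy to free energy, the ethoxy member's by +16.4 kcal/mol; with its sign, as the ethoxy member's barrier less the difluoromethyl member's, the gap reads +0.6 kcal/mol and then +1.3 kcal/mol: a move of 0.7 kcal/mol. Taking the counted pairs of the class together, 461 pairs of 357 reactions, a single barrier moves by a median of 14.1 kcal/mol, the gap of a pair by a median of 0.3 kcal/mol, signs left aside; eight of ten gaps stay within 0.8 kcal/mol; the order that is called in electronic energy, in 338 pairs, stands in free energy in 325, is turned round in none and is too close to call in 13; this pair is one of those counted. As for a further pair of this class, the gap in free energy is usually found within 0.8 kcal/mol of the gap in electronic energy; a single barrier is another matter: its median move, 14.1 kcal/mol, is at least twice the gap's, 0.3 kcal/mol; none of these numbers says how accurate the harmonic treatment is. The gap of this pair moves by 0.7 kcal/mol, which lies within the 0.8 kcal/mol that covers eight cases of ten; and an order that cannot be called in electronic energy is called in free energy: the lower barrier is the difluoromethyl member's.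

How often such an estimate holds was counted on some computed cases of the class; for further cases it may hold less often.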